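Two bonds have to be made and one broken in `CC(C)(C1CC1)[C:7]#[CH:3].C[B:6](C)[Cl:2]>>CC(C)(C1CC1)/[C:7](=[CH:3]/[B:6](C)C)[Cl:2]`: C3-B6 and C7-Cl2 are the new bonds, and B6-Cl2 is lost. The step drawn here, read from left to right, is a haloboration of an alkyne, boron and the halogen adding to one side over four centres.

Look at what each partner brings. The alkyne is terminal: C3 carries its hydrogen, and C7 carries a quaternary carbon with two methyl groups and a cyclopropyl ring. The boron partner has two methyl groups and a chlorine on B6. The methyl groups stay on boron, and the cyclopropyl ring comes through intact in the drawn product. C3-C7 is drawn triple on the left and double on the right. Boron ends on the terminal carbon and chlorine on the inner one.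

Anyone planning to run this wants a few plain answers. How high is the barrier to this transfer? From which starting point is it counted? How much does that number move when the method changes? And where does the step end up in energy?

Before any number, the ground rules: the level is ωB97M-V/def2-TZVP//B3LYP-D3(BJ)/def2-SVP in the gas phase, the energies are given in electronic energy and a barrier is counted from the separated molecules, unless something else is named. The climb to the saddle point is a barrier of 14.2 kcal/mol at ωB97M-V/def2-TZVP//B3LYP-D3(BJ)/def2-SVP in the gas phase, in electronic energy, above the separated molecules.

That figure starts from two molecules apart. The two partners also have a complex as a starting point, the minimum at the reactant end of the path. Counted from that complex, the calculation has a barrier of 16.6 kcal/mol at ωB97M-V/def2-TZVP//B3LYP-D3(BJ)/def2-SVP in the gas phase, in electronic energy, above the complex of the two partners. How far apart do the two zeros lie at the level of the geometries? Counted from the complex of the two partners the barrier in electronic energy at B3LYP-D3(BJ)/def2-SVP in the gas phase is 4.2 kcal/mol higher than counted from the separated molecules. One caution: in a basis of this size each partner borrows the other's basis functions once the two are close, which lowers the complex and the transition state by a few kcal/mol against the separated molecules (basis-set superposition).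

Now keep the structures and change only the method that scores them. The atoms stay in the same places, and different arithmetic goes on top. One set of structures, the saddle point and the minima on both sides as optimised at B3LYP-D3(BJ)/def2-SVP, gives a barrier in electronic energy above the separated molecules in the gas phase of 9.8 kcal/mol at B3LYP-D3(BJ)/def2-SVP, 7.0 kcal/mol at PBE0-D3(BJ)/def2-SVP, 10.4 kcal/mol at PBE0-D3(BJ)/def2-TZVP, 15.8 kcal/mol at ωB97X-D/def2-TZVP and 14.2 kcal/mol at ωB97M-V/def2-TZVP.

The shifts are worth spelling out, one method at a time. Set against B3LYP-D3(BJ)/def2-SVP, PBE0-D3(BJ)/def2-SVP//B3LYP-D3(BJ)/def2-SVP lowers the barrier, counted from the separated molecules, by 2.8 kcal/mol; both barriers are in electronic energy in the gas phase. The same functional with the other basis comes next: set against B3LYP-D3(BJ)/def2-SVP, PBE0-D3(BJ)/def2-TZVP//B3LYP-D3(BJ)/def2-SVP moves the barrier, counted from the separated molecules, by 0.6 kcal/mol: the two values count as about the same; both barriers are in electronic energy in the gas phase. One more method completes the comparison: set against B3LYP-D3(BJ)/def2-SVP, ωB97X-D/def2-TZVP//B3LYP-D3(BJ)/def2-SVP raises the barrier, counted from the separated molecules, by 6.0 kcal/mol; both barriers are in electronic energy in the gas phase.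

Where does the step lead? The step has a -7.6 kcal/mol reaction energy at ωB97M-V/def2-TZVP//B3LYP-D3(BJ)/def2-SVP in the gas phase, in electronic energy, between the minima at the two ends of the path. The same path shows a -9.5 kcal/mol reaction energy at B3LYP-D3(BJ)/def2-SVP in the gas phase, in electronic energy, between the minima at the two ends of the path.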